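`CC[S@:1](=O)[O:2][CH2:6][C:8]#[C:5]C(C)(C)C`

Five atoms, S1, O2, C6, C8 and C5, form the ring in which the bonds change in the step `CC[S@:1](=O)[O:2][CH2:6][C:8]#[C:5]C(C)(C)C>>CC[S@:1](=O)(=[O:2])[C:5](C(C)(C)C)=[C:8]=[CH2:6]`. The step drawn here, read from left to right, is a [2,3] rearrangement of a propargyl sulfinate to an allenyl sulfone. In the reactant, S1 carries an ethyl group and a doubly bonded oxygen, and it is joined through O2 to the methylene carbon C6. C6 is bonded to C8, and C8 is triply bonded to C5, the carbon that bears the tert-butyl group. The drawn structures show one bond forming, C5-S1, and one breaking, C6-O2. The electrons around them are redrawn as well: C8-C6 rises to a double bond, O2-S1 rises to a double bond, and the triple bond C5-C8 of the reactant stands as a double bond in the product. C5, C8 and C6 thus make up the allene unit, and S1 ends up on the carbon that holds the tert-butyl group.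

How long are the two reacting contacts at the transition state? The optimised structure has 2.33 Å for C5-S1 and 1.92 Å for C6-O2 at the transition state. For comparison, the new bond ends with a C5-S1 distance of 1.83 Å at the product end of the path, and the old one starts from a C6-O2 distance of 1.43 Å at the reactant end of the path. By bond order is meant the Wiberg bond order in the IAO basis, by charge the IAO charge, at B3LYP-D3(BJ)/def2-SVP. How far has each bond come? C5-S1 stands at 42% of its change in bond order at the transition state, and C6-O2 stands at 53% of its change in bond order. The two forming and breaking bonds have made 47% of their change in bond order on average. This is a central transition state. What of the bonds along the carbon chain and at sulfur? The saddle point has a bond order of 1.42 for C8-C6 at the transition state and a bond order of 2.28 for C5-C8, and beside them stands a bond order of 0.98 for O2-S1.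

Where does charge go as the carbon-oxygen link opens? The oxygen that leaves C6 pairs a charge of -0.57 e on O2 at the reactant end of the path with a charge of -0.73 e on O2 at the transition state. The sulfur atom pairs a charge of 1.22 e on S1 at the reactant end of the path with a charge of 1.47 e on S1 at the transition state. The methylene carbon pairs a charge of -0.06 e on C6 at the reactant end of the path with a charge of -0.10 e on C6 at the transition state.

Does the path pass through any intermediate stage on its way to the sulfone? The path has a single stage. How high is the barrier, then, and where does the step end? Barriers are counted from the reactant at its lowest located minimum; unless something else is named they are given in electronic energy, in the gas phase, at ωB97M-V/def2-TZVP//B3LYP-D3(BJ)/def2-SVP. The calculation gives a 32.1 kcal/mol barrier at ωB97M-V/def2-TZVP//B3LYP-D3(BJ)/def2-SVP in the gas phase, in electronic energy, above the reactant at its lowest located minimum. The step closes with a -11.3 kcal/mol reaction energy at ωB97M-V/def2-TZVP//B3LYP-D3(BJ)/def2-SVP in the gas phase, in electronic energy, between the reactant and the product, each at its lowest located minimum.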